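What has to be known first? Only what the drawing shows: `COC(=O)[c:1]1[n:11][n:3][cH:9][n:6][n:8]1.CO[C:5]#[C:4]C>>COC(=O)[C@:1]12[N:11]=[N:3][C@H:9]([N:6]=[N:8]1)[C:5](OC)=[C:4]2C`. C1 of the six-membered ring carries the ester group, and C9 carries a hydrogen. The ring also holds four nitrogen atoms: N3, N6, N8 and N11. In the alkyne, C5 carries the methoxy group and C4 carries the methyl group. C1-C4 and C9-C5 are the new bonds, while N8-N6 and N11-N3 rise to double bonds and C4-C5 drops from a triple to a double bond. The step drawn here, read from left to right, is a Diels-Alder reaction of an azine with an alkyne.

What could be guessed before any calculation? From the structures one would expect the methoxy group to push electron density onto C4. The forecaster reasoned that the ester group and the ring nitrogens would pull density from C1, and so mistook C1 for the electrophilic end, a role that the ester gives to the far carbon, C9. On that premise, pairing C4 with C1 should lower the barrier. The forecaster argued that a stiff alkyne would work against this. The forecaster concluded that the supposed match would count for more than the alkyne penalty. For the whole step, the forecaster assumed that two new sigma bonds would replace pi bonds, and it expected the adduct to lie below the separated molecules.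

How high is the barrier, and how is it counted? Energies are given in electronic energy at ωB97M-V/def2-TZVP//B3LYP-D3(BJ)/def2-SVP in the gas phase and a barrier is counted from the separated molecules, unless something else is named. The climb comes out as a barrier of 15.5 kcal/mol in electronic energy above the separated molecules at ωB97M-V/def2-TZVP//B3LYP-D3(BJ)/def2-SVP in the gas phase. The blind forecast of 15.0 kcal/mol for the barrier in electronic energy above the separated molecules at ωB97M-V/def2-TZVP//B3LYP-D3(BJ)/def2-SVP in the gas phase turned out 0.5 kcal/mol too low, which counts as a hit.

Yet does this saddle point have one number only? A second starting point exists: the complex of the two partners, the minimum at the reactant end of the path. From that complex, the calculation finds a barrier of 24.5 kcal/mol in electronic energy above the complex of the two partners at ωB97M-V/def2-TZVP//B3LYP-D3(BJ)/def2-SVP in the gas phase. How far apart do the two zeros lie? Counted from the complex of the two partners the barrier in electronic energy at B3LYP-D3(BJ)/def2-SVP in the gas phase is 12.7 kcal/mol higher than counted from the separated molecules. Keep basis-set superposition in mind: with a double-zeta basis, partners that sit close use each other's basis functions, so the complex and the saddle point both come out a few kcal/mol too low relative to the separated molecules.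

Now keep the structures fixed and change only the method applied to them. What happens to the count from the separated molecules? Level after level on the same structures (the saddle point and the minima on both sides, from B3LYP-D3(BJ)/def2-SVP), the barrier in electronic energy above the separated molecules in the gas phase reads 10.3 kcal/mol at B3LYP-D3(BJ)/def2-SVP, 9.0 kcal/mol at B3LYP-D3(BJ)/6-31G(d), 12.1 kcal/mol at M06-2X/6-31G(d), 15.0 kcal/mol at ωB97X-D/def2-SVP and 15.5 kcal/mol at ωB97M-V/def2-TZVP. How far does each reading move from the geometry's own level? Taken one by one, with B3LYP-D3(BJ)/def2-SVP as the reference, B3LYP-D3(BJ)/6-31G(d)//B3LYP-D3(BJ)/def2-SVP gives a barrier, counted from the separated molecules, that is 1.3 kcal/mol lower, in electronic energy in the gas phase. Next, with B3LYP-D3(BJ)/def2-SVP as the reference, M06-2X/6-31G(d)//B3LYP-D3(BJ)/def2-SVP gives a barrier, counted from the separated molecules, that is 1.8 kcal/mol higher, in electronic energy in the gas phase. Finally, with B3LYP-D3(BJ)/def2-SVP as the reference, ωB97X-D/def2-SVP//B3LYP-D3(BJ)/def2-SVP gives a barrier, counted from the separated molecules, that is 4.7 kcal/mol higher, in electronic energy in the gas phase.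

Where does the step end? The step has a reaction energy of -47.5 kcal/mol in electronic energy between the separate, relaxed molecules of the two sides at ωB97M-V/def2-TZVP//B3LYP-D3(BJ)/def2-SVP in the gas phase. The blind forecast of -30.0 kcal/mol for the reaction energy in electronic energy between the separate, relaxed molecules of the two sides at ωB97M-V/def2-TZVP//B3LYP-D3(BJ)/def2-SVP in the gas phase turned out 17.5 kcal/mol too high. The path has a reaction energy of -38.0 kcal/mol in electronic energy between the minima at the two ends of the path at ωB97M-V/def2-TZVP//B3LYP-D3(BJ)/def2-SVP in the gas phase. It also has a reaction energy of -32.9 kcal/mol in electronic energy between the minima at the two ends of the path at B3LYP-D3(BJ)/def2-SVP in the gas phase.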